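Which bonds have to be made and broken in `C[N+:1](=[CH2:5])[N-:8]C(=O)C(F)(F)F.C/[CH:4]=[CH:2]/C>>C[N:1]1[CH2:5][C@H:4](C)[C@@H:2](C)[N:8]1C(=O)C(F)(F)F`?

The step drawn here, read from left to right, is a 1,3-dipolar cycloaddition of an azomethine imine to an alkene.

C5-C4 and N8-C2 form as new bonds, while C5-N1 and C4-C2 each drop to a single bond.

What are the two reactants? The azomethine imine `[CH2:5]=[N+:1](C)[N-:8]C(=O)C(F)(F)F` is an overall neutral molecule whose reacting chain runs from C5 through N1 to N8. The alkene `C/[CH:4]=[CH:2]/C` supplies C4 and C2, joined by a double bond.

What sits at the reacting atoms? C5 is a methylene end with two hydrogens. N1 bears a methyl group and the formal positive charge. N8 bears the formal negative charge and a trifluoroacetyl group. C4 and C2 each bear one hydrogen and one methyl group, and the two methyl groups stand trans across the double bond.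

What does the step make? The product `C[C@@H:2]1[C@@H:4](C)[CH2:5][N:1](C)[N:8]1C(=O)C(F)(F)F` has a five-membered ring of N1, C5, C4, C2 and N8, carries no formal charges, and has stereocentres at C4 and C2.

Nothing was optimised in a solvent model: the gas-phase geometries are kept, and the energy in such a model is computed on them as they are; the zero of every barrier is the separated molecules; all barriers rest on electronic energies from B3LYP-D3(BJ)/def2-SVP.

For this step a barrier of 5.0 kcal/mol in the gas phase stands beside one of 7.4 kcal/mol in a conductor-like polarizable continuum model of acetonitrile: the change of medium shifts the barrier by +2.4 kcal/mol.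

Looking at all 221 counted steps of this class, a median shift of +3.0 kcal/mol is found, and a span of +1.4 kcal/mol to +5.1 kcal/mol for eight of ten; this step belongs to those counted and lies within that span.

If a further step of this class is in question, the class's rule gives that step's barrier in the conductor-like model of acetonitrile as the one in the gas phase plus 3.0 kcal/mol; the margin that goes with the estimate is 2.1 kcal/mol, the farthest that the span runs from its median; that margin is on the change of medium alone; with 2.1 kcal/mol of margin on 3.0 kcal/mol, eight cases of ten share the sign of the shift, while its size runs from +1.4 kcal/mol to +5.1 kcal/mol.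

With this step's own numbers the rule reads 5.0 kcal/mol plus 3.0 kcal/mol, or 8.0 kcal/mol; in the conductor-like model of acetonitrile the calculation finds 7.4 kcal/mol; the gap, 0.6 kcal/mol, lies inside the margin; had nothing been added, 2.4 kcal/mol would lie between the two.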